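`COC(OC)[C:6]1([O:3][C:1](SC)=[S:7])CC[CH2:5]1>>COC(OC)[C:6]1=[CH:5]CC1.CS[C:1](=[O:3])[SH:7]`

`CS[C:1](=[S:7])[O:3][C:6]1(C2CCC2)CC[CH2:5]1>>CS[C:1]([SH:7])=[O:3].C1CC([C:6]2=[CH:5]CC2)C1`

The pair shown is made of two reactions of a single class: from left to right as drawn, a Chugaev elimination each time.

The two reactions differ in one group: the dimethoxymethyl member carries a dimethoxymethyl group on C6, and the cyclobutyl member carries a cyclobutyl group there. The left-hand side of each reaction is one molecule, a cyclobutane ring in which C6 bears this group and O3 of a xanthate. C1 is joined to O3, to a methylthio group and, by a double bond, to S7. C5, a ring neighbour of C6, carries H5. The right-hand side of each reaction is two molecules. One is a cyclobutene, the other a small molecule in which C1 is joined to O3, to the methylthio group and to S7, and S7 carries the former H5. The new bond is H5-S7. C5-H5 and C6-O3 are lost. C5-C6 rises to a double bond, O3-C1 rises to a double bond, and C1-S7 drops to a single bond. The changed group is bonded directly to C6, an atom whose bonds change. On the left-hand side, it shares C6 with O3; on the right-hand side, C6 is a carbon of the ring double bond that bears the group.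

Lower means more negative or less positive, and a lower member is named only where the two differ by more than 1.0 kcal/mol; the level B3LYP-D3(BJ)/def2-SVP and electronic energy are common to the four reaction energies; the same structures, those optimised in the gas phase, are used in both media; both reaction energies are defined alike: the difference between the separate, relaxed molecules of the two sides, with the left-hand side subtracted. In the gas phase, 20.7 kcal/mol is computed as the reaction energy of the dimethoxymethyl member, 19.0 kcal/mol as that of the cyclobutyl member; the cyclobutyl member's reaction energy is the lower of the two, by 1.7 kcal/mol. The dimethoxymethyl member has a reaction energy of 19.3 kcal/mol in a conductor-like polarizable continuum model of acetonitrile, the cyclobutyl member one of 18.5 kcal/mol; neither is named as the lower, since 0.8 kcal/mol is too close to call. Run the cyclobutyl member's reaction forwards and the dimethoxymethyl member's backwards, on paper: the energy of that exchange is the cyclobutyl member's reaction energy less the dimethoxymethyl member's. The dimethoxymethyl member's reaction energy shifts by -1.4 kcal/mol between the gas phase and the conductor-like model of acetonitrile; the cyclobutyl member's shifts by -0.5 kcal/mol; the difference reads -1.7 kcal/mol in the gas phase and -0.8 kcal/mol in the conductor-like model of acetonitrile and so changes by 0.9 kcal/mol. In this class, where 75 pairs of 92 reactions are counted, this change of medium shifts a reaction energy by 0.9 kcal/mol and the difference within a pair by 0.5 kcal/mol, median sizes; in eight pairs out of ten the difference changes by at most 1.0 kcal/mol; for the 61 pairs that can be ranked in the gas phase, the ranking in the conductor-like model of acetonitrile is the same in 57, reversed in none and too close to call in 4; this pair was itself counted. In the case of one more pair from this class, estimate the difference in the conductor-like model of acetonitrile by the one in the gas phase; eight times out of ten the two lie within 1.0 kcal/mol; of the 61 ranked pairs the ranking survives in 57; single reaction energies are shifted more, but less than twice as much: 0.9 kcal/mol against 0.5 kcal/mol in the median; the counts compare one setting with the other and give no verdict on the continuum model. The rule, applied to this pair, misses by 0.9 kcal/mol, within the 1.0 kcal/mol allowed; in the gas phase the lower reaction energy belongs to the cyclobutyl member; in the conductor-like model of acetonitrile the call is too close.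

How often such an estimate holds was counted on some computed cases of the class; for further cases it may hold less often.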